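In the reactant `O[O:2][CH2:6][CH:7]=[C:5]=[O:4]` a hydroperoxy group hangs on the methylene carbon C6 through O2, and C6 is joined to C7, the carbon end of a ketene unit whose central carbon C5 carries the terminal oxygen O4. The product `O[O:2][C:5](=[O:4])[CH:7]=[CH2:6]` holds the same atoms in another arrangement. The hydroperoxy group now stands on C5, which has become the carbonyl carbon of a peroxy acid, and C6 is a terminal methylene end of a vinyl group. Reading one structure against the other gives the changes. O2-C5 forms. C6-O2 breaks. C7-C5 drops to a single bond, and C6-C7 rises to a double bond. The hydroxyl end of the peroxide is carried along unchanged, and the oxygen-oxygen bond is drawn the same on both sides. The migrating O2 leaves one end of a chain of three carbons and arrives at the other end, so at the saddle point the reacting atoms O2, C6, C7 and C5 form a ring of four atoms. How high is the barrier for such a shift? How does the number move when the saddle point and the two minima are kept and only the level of theory is changed? An energy needs a convention before it is quoted: barriers are counted from the minimum at the reactant end of the path; unless something else is named they are given in electronic energy, in the gas phase, at B3LYP-D3(BJ)/def2-SVP. For the step itself the calculation gives a barrier of 39.4 kcal/mol in electronic energy above the minimum at the reactant end of the path at B3LYP-D3(BJ)/def2-SVP in the gas phase. The same calculation gives a reaction energy of -20.2 kcal/mol in electronic energy between the minima at the two ends of the path at B3LYP-D3(BJ)/def2-SVP in the gas phase. The nearest variant in name keeps functional and basis set and leaves out the dispersion correction; the calculation then gives a barrier of 39.4 kcal/mol in electronic energy above the minimum at the reactant end of the path at B3LYP/def2-SVP//B3LYP-D3(BJ)/def2-SVP in the gas phase. On that term, at B3LYP-D3(BJ)/def2-SVP, in electronic energy, the D3(BJ) dispersion term moves the barrier, counted from the minimum at the reactant end of the path, by 0.0 kcal/mol, which counts as about the same. Next comes a change of both functional and basis set, for which the calculation gives a barrier of 46.8 kcal/mol in electronic energy above the minimum at the reactant end of the path at M06-2X/def2-TZVP//B3LYP-D3(BJ)/def2-SVP in the gas phase. Against the geometry's own level, going from B3LYP-D3(BJ)/def2-SVP to M06-2X/def2-TZVP//B3LYP-D3(BJ)/def2-SVP, in electronic energy in the gas phase, raises the barrier, counted from the minimum at the reactant end of the path, by 7.4 kcal/mol. For the energy between the two ends of the path the calculation gives a reaction energy of -18.7 kcal/mol in electronic energy between the minima at the two ends of the path at M06-2X/def2-TZVP//B3LYP-D3(BJ)/def2-SVP in the gas phase. The remaining functional is taken with that same basis set, and here the calculation gives a barrier of 42.7 kcal/mol in electronic energy above the minimum at the reactant end of the path at ωB97M-V/def2-TZVP//B3LYP-D3(BJ)/def2-SVP in the gas phase. Its reaction energy comes out as a reaction energy of -19.7 kcal/mol in electronic energy between the minima at the two ends of the path at ωB97M-V/def2-TZVP//B3LYP-D3(BJ)/def2-SVP in the gas phase. As for the shift of the barrier, going from B3LYP-D3(BJ)/def2-SVP to ωB97M-V/def2-TZVP//B3LYP-D3(BJ)/def2-SVP, in electronic energy in the gas phase, raises the barrier, counted from the minimum at the reactant end of the path, by 3.3 kcal/mol.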